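Trust nothing yet, and start at the reactant end, where each partner still has its drawn bonds: `[CH:9]#[N+:5][CH2-:6].CCO[C:4]1=[CH:8]CCC1>>CCO[C@@:4]12CCC[C@@H:8]1[CH:9]=[N:5][CH2:6]2`. In one partner C9 carries one hydrogen and shares a triple bond with N5, the atom with the formal plus charge; C6, the methylene end, bears the formal minus charge and is bonded to N5. In the other partner C4 and C8 share a double bond; C4 also carries the ethoxy group, and C8 carries one hydrogen. The ring of that molecule has five atoms. As drawn, from left to right, this step is a 1,3-dipolar cycloaddition of a nitrile ylide to an alkene.

Read the right side atom by atom: C9 is now bonded to C8, and C6 to C4. Those are the two bonds that form, C9-C8 and C6-C4. C8-C4 drops to a single bond, and C9-N5 drops from a triple to a double bond. N5 stays bonded to C6 and C9 on the right side, and the ethoxy group stays on C4. The drawn product has two rings of five atoms each, sharing one bond.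

The drawing stops there; the energies and bond orders come from the calculation. Unless the sentence names something else, read every energy as electronic energy at B3LYP-D3(BJ)/def2-SVP in the gas phase and every barrier as measured from the complex of the two partners. The bond orders are of Wiberg's kind, in the IAO basis.

Where on the way does the transition state lie, then? The transition state lies at 30% of the stretch of the path in which the bonds change. How high is that saddle point? Its height comes out as a 17.1 kcal/mol barrier at B3LYP-D3(BJ)/def2-SVP in the gas phase, in electronic energy, above the complex of the two partners. Beside it stands an 18.7 kcal/mol barrier at ωB97M-V/def2-TZVP//B3LYP-D3(BJ)/def2-SVP in the gas phase, in electronic energy, above the complex of the two partners. How far have the bond changes come there? Judged by how far the bond changes have come at the transition state, 27% on average (under 40% early, over 60% late), the transition state is early; the per cent of the stretch says where it lies on the way, which is another measure. And is C6-C4 or C9-C8 ahead at that point? C6-C4 and C9-C8 are about equally far along at the transition state.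

What of C9 and C8, and of C6 and C4, once the saddle point lies behind? Once 50% of the stretch of the path in which the bonds change lies behind, the electronic energy at B3LYP-D3(BJ)/def2-SVP in the gas phase has come to 10.0 kcal/mol above the complex of the two partners; C9-C8 measures 2.19 Å (bond order 0.54), C6-C4 measures 2.19 Å (0.53). Does C6-C4 wait for C9-C8, or do the two move as a pair? Along the path C6-C4 and C9-C8 change together. Along the path the bonds change in one stage. Where does each bond pass the midpoint of its change? C9-C8 reaches half of its change at 47% of the stretch of the path in which the bonds change, and C6-C4 reaches half of its change at 46% of that stretch.

What do C9-C8 and C6-C4 measure further on? Once 98% of the stretch of the path in which the bonds change lies behind, the electronic energy at B3LYP-D3(BJ)/def2-SVP in the gas phase has come to 46.5 kcal/mol below the complex of the two partners; C9-C8 measures 1.67 Å (bond order 0.94), C6-C4 measures 1.72 Å (0.90). From the point at 98% of that stretch the energy has 12.3 kcal/mol yet to fall to the minimum at the product end of the path. The calculation gives a reaction energy of -58.8 kcal/mol at B3LYP-D3(BJ)/def2-SVP in the gas phase, in electronic energy, between the minima at the two ends of the path. With the geometries unchanged, a better level, ωB97M-V/def2-TZVP, gives this step a reaction energy of -67.6 kcal/mol.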